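Look first at what all four paths share. One partner is always `[CH:6]#[N+:8][S-:5]`: you see C6 triply bonded to N8, and S5 hanging on N8. The other partner is an aldehyde with a methoxy group on the carbon next to its carbonyl group, drawn as `CO[C@@H](C)[CH:1]=[O:4]` on path 3 and as `CO[C@H](C)[CH:1]=[O:4]` on the other three. These two drawings are mirror images, and either enantiomer can take any of the four paths. What must happen? The two ends of the three-atom unit, C6 and S5, each find a new partner in the carbonyl group, C1 and O4. The carbonyl bond C1-O4 drops to a single bond, and C6-N8, drawn triple in the one partner, stands double in the product. Every product is a five-membered ring.

So where is the fork? It lies in which end goes to which atom. Path 3 joins C6 to O4 and S5 to C1: `[CH:6]#[N+:8][S-:5].CO[C@@H](C)[CH:1]=[O:4]>>CO[C@@H](C)[C@H:1]1[S:5][N:8]=[CH:6][O:4]1`. Paths 1 and 2 join C6 to C1 and S5 to O4, drawn here for path 1: `[CH:6]#[N+:8][S-:5].CO[C@H](C)[CH:1]=[O:4]>>CO[C@H](C)[C@H:1]1[CH:6]=[N:8][S:5][O:4]1`. For path 1 and for path 2 alike: this way round is one of two ways in which these two partners could add; calculation alone does not settle which way such partners take in an experiment. Path 4 makes the same two bonds as path 3 and ends in `CO[C@H](C)[C@@H]1OC=NS1`, a stereoisomer of `CO[C@@H](C)[C@@H]1OC=NS1`. Path 2 makes the same two bonds as path 1 and ends in `CO[C@H](C)[C@@H]1C=NSO1`, a stereoisomer of `CO[C@H](C)[C@H]1C=NSO1`.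

That leaves you with open questions. How far have the new bonds come at each transition state? How high is each barrier? And does the gap lie between the two ways of joining, or between the stereoisomers within one way?

Take the bonds, with one word on the measure: by bond order is meant the Wiberg bond order in the IAO basis, at B3LYP-D3(BJ)/def2-SVP. Look at the saddle point of the path drawn at the start: C6-O4 stands at 27% of its change in bond order at the transition state of path 3, and S5-C1 stands at 35% of its change in bond order. On average the two forming bonds stand at 31% of their change in bond order; the same structure has a synchronicity of 0.86 at the transition state of path 3. Now cross the fork. Here C6-C1 stands at 45% of its change in bond order at the transition state of path 1, and S5-O4 stands at 30% of its change in bond order. On average the two forming bonds stand at 38% of their change in bond order, and this structure has a synchronicity of 0.81 at the transition state of path 1. What of the two stereoisomeric partners of these paths? For the one, C6-O4 stands at 26% of its change in bond order at the transition state of path 4, and S5-C1 stands at 35% of its change in bond order. On average the two forming bonds stand at 31% of their change in bond order, alongside a synchronicity of 0.86 at the transition state of path 4. For the other, C6-C1 stands at 44% of its change in bond order at the transition state of path 2, and S5-O4 stands at 30% of its change in bond order. On average the two forming bonds stand at 37% of their change in bond order, alongside a synchronicity of 0.80 at the transition state of path 2. Where do these structures stand along their paths? In the calculation, the transition state is early in all four paths.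

Now the energies. Barriers are counted from the separated molecules; unless something else is named they are given in electronic energy, in the gas phase, at ωB97M-V/def2-TZVP//B3LYP-D3(BJ)/def2-SVP. Side by side, in rising order of the barrier in electronic energy above the separated molecules at ωB97M-V/def2-TZVP//B3LYP-D3(BJ)/def2-SVP in the gas phase: path 4, 4.0 kcal/mol, and path 3, 4.3 kcal/mol, about the same; path 1, 13.7 kcal/mol, and path 2, 14.5 kcal/mol, about the same. What about the two paths that join C6 to O4? Here the barrier in electronic energy above the separated molecules at ωB97M-V/def2-TZVP//B3LYP-D3(BJ)/def2-SVP in the gas phase of path 4 and that of path 3 lie 0.3 kcal/mol apart, which counts as about the same. Path 4 and path 3 lie too close to name a winner.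

Now look across the fork. The calculation has it that the barrier in electronic energy above the separated molecules at ωB97M-V/def2-TZVP//B3LYP-D3(BJ)/def2-SVP in the gas phase of path 4 lies 9.7 kcal/mol below that of path 1. Within the same comparison, the barrier in electronic energy above the separated molecules at ωB97M-V/def2-TZVP//B3LYP-D3(BJ)/def2-SVP in the gas phase of path 2 lies 10.5 kcal/mol above that of path 4. The series as a whole has a range of 10.5 kcal/mol between the lowest and the highest value of the barrier in electronic energy above the separated molecules at ωB97M-V/def2-TZVP//B3LYP-D3(BJ)/def2-SVP in the gas phase in the series. The functional used for the geometries has its own values too: you find a barrier on path 3 of 2.3 kcal/mol in electronic energy above the separated molecules at B3LYP-D3(BJ)/def2-SVP in the gas phase and a barrier on path 4 of 1.4 kcal/mol in electronic energy above the separated molecules at B3LYP-D3(BJ)/def2-SVP in the gas phase. Beside them stand a barrier on path 1 of 8.4 kcal/mol in electronic energy above the separated molecules at B3LYP-D3(BJ)/def2-SVP in the gas phase and a barrier on path 2 of 9.7 kcal/mol in electronic energy above the separated molecules at B3LYP-D3(BJ)/def2-SVP in the gas phase.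

And the products, once the rings are closed? For the four rings, in rising order of the reaction energy in electronic energy between the separate, relaxed molecules of the two sides at ωB97M-V/def2-TZVP//B3LYP-D3(BJ)/def2-SVP in the gas phase: path 3, -44.6 kcal/mol, and path 4, -44.0 kcal/mol, about the same; path 2, -30.0 kcal/mol, and path 1, -29.8 kcal/mol, about the same.

Does the reaction energy go along with the barrier here?

Among the four paths, in every pair that differs in both, the lower barrier in electronic energy above the separated molecules at ωB97M-V/def2-TZVP//B3LYP-D3(BJ)/def2-SVP in the gas phase goes with the lower reaction energy between the separate, relaxed molecules of the two sides.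

And the share of bond change at the transition state?

Among the four paths, in every pair that differs in both, the lower barrier in electronic energy above the separated molecules at ωB97M-V/def2-TZVP//B3LYP-D3(BJ)/def2-SVP in the gas phase goes with the smaller mean share of their change in bond order that the two forming bonds have made at the transition state.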